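How far does the barrier of this oxygen-to-nitrogen shift of an aryl group differ from one surrounding to another?

Let us read the groups first, in `C/[N:4]=[C:5](\C)[O:6][c:1]1cccc(-c2ccoc2)c1>>C[N:4]([C:5](C)=[O:6])[c:1]1cccc(-c2ccoc2)c1`. On the left, C1 is a carbon of an aryl ring and carries O6. O6 is joined to C5, and C5 carries a methyl group and a double bond to N4. N4 carries a methyl group of its own. The aryl ring has six carbons, and one of them bears a furan ring, a ring of five atoms with one oxygen, joined through a carbon that has no bond to that oxygen. C1 and the carbon bearing the furan ring stand meta to each other.

Now the right side. C1 carries N4 where it carried O6. N4 is bonded to three carbons: C1, C5 and its methyl carbon. C5 keeps its methyl group, and O6 is bonded to C5 alone, as the oxygen of an amide carbonyl. The chain O6, C5, N4 stays in one piece on both sides, and C1 is attached to one end of it on the left and to the other end on the right. The furan ring and both methyl groups keep all their bonds.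

That makes four bond changes in one step, all among C1, N4, C5 and O6. The aryl carbon passes across the chain from oxygen to nitrogen, and the double bond of the chain passes from nitrogen to oxygen. One saddle point separates the two sides, and your question is about that saddle point.

Each number in a solvent rests on single points at the gas-phase geometries, in electronic energy at B3LYP-D3(BJ)/def2-SVP, and is set against the gas phase; the barrier is counted from the minimum at the reactant end of the path; up to 0.5 kcal/mol counts as about the same. The calculation finds a barrier of 40.5 kcal/mol in the gas phase. The conductor-like model lowers the barrier by 2.2 kcal/mol in acetonitrile and lowers it by 1.1 kcal/mol in toluene. SMD lowers the barrier by 2.6 kcal/mol in acetonitrile and lowers it by 1.7 kcal/mol in toluene. Between the conductor-like model and SMD the barrier differs most for toluene: by 0.6 kcal/mol, SMD's being the lower. By charge is meant the IAO charge. The labelled atoms are C1, the aryl ring carbon that carries the heteroatom on each side, N4, the nitrogen, C5, the carbon bearing the methyl group in the chain, and O6, the oxygen; at them C1-N4 forms, C1-O6 breaks, O6-C5 rises to a double bond and C5-N4 drops to a single bond. Signs aside, the labelled atoms bear about as much charge at the transition state as at the reactant end of the path. Of every 100 steps computed alike whose labelled atoms bear about as much charge, signs aside, at the transition state, acetonitrile in the conductor-like model lowers the barrier in 46, leaves it about the same in 36 and raises it in 18: this step is one of the 46 with the lower barrier; in SMD acetonitrile lowers this step's barrier.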